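Start at the reactant end of the path, before any bond has started to change: one neutral molecule, `CC1=C(C=O)C(=O)C(=O)N1C`, and with the atoms labelled the whole step reads `C[C:2]1=[C:1](C=O)[C:8](=[O:6])[C:5](=[O:4])[N:9]1C>>C/[C:2]([C:1](C=O)=[C:8]=[O:6])=[N:9]\C.[C-:5]#[O+:4]`. The step drawn here, read from left to right, is a loss of carbon monoxide from a pyrrole-2,3-dione to an imidoylketene.

Walk round the reactant's ring. It has five atoms, one nitrogen and four carbons: N9, C2, C1, C8 and C5, and the bond from C5 back to N9 closes it. C2 and C1 are joined by the one carbon-carbon double bond of the ring. C8 carries O6 as a ketone oxygen. C5 carries O4 as the carbonyl oxygen of an amide whose nitrogen is N9. C8 and C5 are directly bonded, so the two carbonyl groups of the dione are neighbours.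

Now the groups at the reacting atoms. N9 bears a methyl group. C2 bears a methyl group too, and it is the ring carbon bonded to N9 on the other side from C5. C1 bears a formyl group. C8 and C5 carry nothing beyond their oxygens and their ring neighbours, and no ring atom carries a hydrogen.

Next, the bonds. Two bonds break, N9-C5 and C5-C8, and these are the two ring bonds held by C5. That takes C5 out of the ring with O4 still attached. The small molecule that leaves is `[C-:5]#[O+:4]`. In it, C5-O4 rises to a triple bond, drawn with a negative formal charge on C5 and a positive one on O4.

No bond forms between atoms that were unbonded in the reactant: every remaining change is a change of order among atoms already joined. With the ring opened, the other product is the chain `C/[C:2]([C:1](C=O)=[C:8]=[O:6])=[N:9]\C`. N9-C2 rises to a double bond, which makes the nitrogen end an imine, and N9 and C2 each keep their methyl group. C1-C2 drops to a single bond. C8-C1 rises to a double bond. O6 stays on C8, so C1, C8 and O6 make up the ketene unit, and the formyl group stays on C1, the central carbon of the chain.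

At B3LYP-D3(BJ)/def2-SVP in the gas phase: electronic energies, counted from the minimum at the reactant end of the path; a bond's progress is the share made of its change in Wiberg bond order between the path's two ends. 47.7 kcal/mol up to the saddle point, +40.3 kcal/mol from end to end of the path. The saddle point has N9-C5 at 2.18 Å (bond order 0.26) and C5-C8 at 2.39 Å (bond order 0.18). The 182 steps of its class, computed alike, have a median of 74% for how far the two breaking bonds have come at the saddle point, and eight of ten lie between 71% and 77%; here it is 79% on the mean: this step lies over the upper end of that span. Halved at the median of their reaction energies, +37.8 kcal/mol, these steps show a median of 73% at the saddle points of the less uphill half and of 75% in the other half: in this class the bonds have come less far at the saddle points of the less uphill steps; this step is of the more uphill half. Three classes, computed alike and ordered by their median reaction energies, each with that median and, behind it, the median of how far the bonds have come at its saddle points: 281 steps of the kind a 1,3-dipolar cycloaddition of a nitrile imine to an alkene: -56.1 kcal/mol, 23%; 50 steps of the kind a 1,3-dipolar cycloaddition of a nitrile oxide to a carbonyl group: -28.4 kcal/mol, 30%; this step's own class, 182 steps: +37.8 kcal/mol, 74%. Within 3 points of the median of this step's class: there lie eight of ten or more of its steps, and so much a next step of the class has to allow for; less far the less uphill that next step is. With the geometries unchanged, a better level, ωB97M-V/def2-TZVP, gives this step a barrier of 43.6 kcal/mol and a reaction energy of +30.8 kcal/mol. At ωB97M-V/def2-TZVP the median reaction energy for this step's class would be about +29 kcal/mol in place of +37.8 kcal/mol. At ωB97M-V/def2-TZVP the median reaction energy for the 1,3-dipolar cycloaddition of a nitrile oxide to a carbonyl group would be about -38 kcal/mol in place of -28.4 kcal/mol.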